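Which bonds have to break, and which have to be made, in `CCOc1ccc(-[n:3]2[n:1][n:5][c:7](C)[n:9]2)cc1>>CCOc1ccc([N-:3][N+:9]#[C:7]C)cc1.[N:1]#[N:5]`? C7-N5 breaks and N3-N1 breaks. As drawn, from left to right, this step is a loss of dinitrogen from a 2-substituted tetrazole to a nitrile imine. And what has to be made? Look for a pair of atoms that stand apart in the reactant and joined in a product, and you find none: every link on the product side already joins the same two atoms in the reactant. What does the reactant look like? You have a five-membered ring of four nitrogens and one carbon, running N3, N1, N5, C7, N9 and back to N3. What sits on those atoms? N3 carries a benzene ring with an ethoxy group in the para position, and C7 carries a methyl group, while N1, N5 and N9 have no substituent. Now cut the two bonds. N1 and N5 leave as a pair, and you draw them as dinitrogen, with a triple bond between them. What remains is an open chain in which N3 has two neighbours, the benzene ring and N9. Next along that chain comes C7, whose two neighbours are N9 and the methyl carbon. C7-N9 is drawn as a triple bond in that product. Where do the formal charges stand? N3 carries the negative one and N9 the positive one, and the molecule is neutral overall, as the reactant is.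
Every barrier here is an electronic energy at B3LYP-D3(BJ)/def2-SVP; a solvent model enters by single points alone, on the geometries optimised in the gas phase; as its zero a barrier has the reactant at its lowest located minimum. This step's barrier is 40.1 kcal/mol in the gas phase and 40.7 kcal/mol in a conductor-like polarizable continuum model of toluene: the change of medium shifts the barrier by +0.6 kcal/mol. With 274 steps of this class counted, a median shift of +1.7 kcal/mol is found, and a span of +0.6 kcal/mol to +2.0 kcal/mol for eight of ten; this step, itself counted, lies at the lower edge of that span. Where a further step of this class comes in, add 1.7 kcal/mol to its barrier in the gas phase to estimate the one in the conductor-like model of toluene; the margin on that is 1.1 kcal/mol, the span's greatest distance from the median; no error of a continuum model is in that margin, only the spread of the shift; with 1.1 kcal/mol of margin on 1.7 kcal/mol, eight cases of ten share the sign of the shift, while its size runs from +0.6 kcal/mol to +2.0 kcal/mol. On the present step 40.1 kcal/mol plus 1.7 kcal/mol comes out at 41.8 kcal/mol, and the calculation in the conductor-like model of toluene has 40.7 kcal/mol; the two lie 1.1 kcal/mol apart, inside the margin; without the 1.7 kcal/mol of the rule the gap is 0.6 kcal/mol, the smaller of the two: here the 1.7 kcal/mol takes the estimate further off.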